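`CC(=O)[C:9](C)=[N+:8]=[N-:2].CC[C:3](C)=[S:7]`

Five atoms make up the ring in which the bonds change: C9, N8 and N2 of one molecule, and C3 and S7 of the other. As drawn, the reaction is `CC(=O)[C:9](C)=[N+:8]=[N-:2].CC[C:3](C)=[S:7]>>CC[C@:3]1(C)[N:2]=[N:8][C@@:9](C)(C(C)=O)[S:7]1`. As drawn, from left to right, this step is a 1,3-dipolar cycloaddition of a diazo compound to a thiocarbonyl group. Here partner A is `CC(=O)[C:9](C)=[N+:8]=[N-:2]`, which bears N2, N8 and C9, and partner B is `CC[C:3](C)=[S:7]`, which bears C3 and S7.

Which bonds have to change? Two bonds form, C9-S7 and N2-C3, and these close the ring. C9-N8 drops to a single bond, and so does S7-C3. N8-N2 is drawn double on both sides. Which groups stand on the reacting carbons? C9 carries a methyl group and an acetyl group, while C3 carries a methyl group and an ethyl group.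

How far apart are the atoms of the new bonds at the saddle point? The optimised structure has lengths of 2.47 Å for C9-S7 and 2.12 Å for N2-C3 at the transition state. The same two bonds end up with C9-S7 measuring 1.86 Å at the product end of the path and N2-C3 measuring 1.48 Å.

How much bonding is present at the saddle point? The charges are IAO charges and the bond orders are of Wiberg's kind, in the IAO basis, at B3LYP-D3(BJ)/def2-SVP. The new bonds show a C9-S7 bond order of 0.31 at the transition state and an N2-C3 bond order of 0.37. The bonds already present show a C9-N8 bond order of 1.28, an S7-C3 bond order of 1.46 and an N8-N2 bond order of 2.25.

Where between reactants and product does this point lie? The two forming bonds have made 35% of their change in bond order on average, and the saddle point is early.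

Does the ring close in one stretch of the path, or does an intermediate interrupt it? Along the path N2-C3 and C9-S7 change together, and the path has a single stage.

Which partner gives electrons to the other on the way to the saddle point? In the calculation, partner A has given up 0.12 e of charge at the transition state, and partner B has taken up 0.12 e of charge at the transition state.

Which pairing of frontier orbitals has the narrower gap? The gap from the HOMO of partner B to the LUMO of partner A at B3LYP-D3(BJ)/def2-SVP, 4.1 eV, is smaller than the gap from the HOMO of partner A to the LUMO of partner B at B3LYP-D3(BJ)/def2-SVP, 4.5 eV.

Energies come next. Unless something else is named, barriers are counted from the complex of the two partners and given in free energy (harmonic, 1 M), in the gas phase, at ωB97M-V/def2-TZVP//B3LYP-D3(BJ)/def2-SVP.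

What does it cost to bend each partner into its shape at the saddle point? The electronic distortion energy of partner B at B3LYP-D3(BJ)/def2-SVP in the gas phase, 6.6 kcal/mol, is smaller than that of partner A, 19.7 kcal/mol. Opposite these costs stands an electronic interaction energy of -22.1 kcal/mol between the two distorted partners at the transition state at B3LYP-D3(BJ)/def2-SVP in the gas phase.

How high is the barrier of the step? The calculation gives a 17.2 kcal/mol barrier above the complex of the two partners, in free energy (harmonic, 1 M) at ωB97M-V/def2-TZVP//B3LYP-D3(BJ)/def2-SVP in the gas phase.

Where does the step end, once the five-membered ring is closed? The path finishes with a reaction energy of -15.6 kcal/mol between the minima at the two ends of the path, in free energy (harmonic, 1 M) at ωB97M-V/def2-TZVP//B3LYP-D3(BJ)/def2-SVP in the gas phase.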